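Draw the reaction and look at what sits on the reacting atoms: `COC[N:5]=[N+:3]=[N-:2].COC(OC)[C:7]#[CH:9]>>COC[n:5]1[n:3][n:2][c:7](C(OC)OC)[cH:9]1`. This drawing belongs to the dimethoxymethyl member, and the azide partner is the same in all five members. In the azide `COC[N:5]=[N+:3]=[N-:2]`, N5 carries the methoxymethyl group, N3 stands in the middle of the chain and N2 is the terminal nitrogen. In the alkyne `[CH:9]#[C:7]C(OC)OC`, C9 carries a hydrogen and C7 carries the group that varies. Two bonds form, N5-C9 and N2-C7, and they close a ring of five atoms: N5, N3, N2, C7 and C9. The varied group therefore stands directly on an atom of a new bond, the one that meets N2, and the methoxymethyl group stands on the atom that meets C9.

What exactly differs from member to member? In every member a carbon is bonded to C7, and the question is what that carbon carries. In the dimethoxymethyl member it is a saturated carbon with one hydrogen and two oxygens, each oxygen bearing a methyl group. The 1,3-dioxolan-2-yl member, `[CH:9]#[C:7]C1OCCO1`, has the same saturated carbon with its two oxygens, but a two-carbon bridge ties them into a ring of five atoms. In the oxazol-2-yl member, `[CH:9]#[C:7]c1ncco1`, the carbon on C7 is a ring carbon set between the ring nitrogen and the ring oxygen, again in a ring of five atoms. In the 2-fluorophenyl member, `[CH:9]#[C:7]c1ccccc1F`, and the 3-fluorophenyl member, `[CH:9]#[C:7]c1cccc(F)c1`, it is a carbon of a benzene ring. The fluorine stands on the ring carbon right beside that attachment point in the 2-fluorophenyl member, and one position round the ring in the 3-fluorophenyl member. As drawn, then, there are two groups: two members with a saturated carbon bearing two oxygens on C7, and three members with an unsaturated ring on C7.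

What could be said from the structures alone, with no number in hand? The forecaster reasoned that a conjugating ring on C7 would lower the barrier relative to a saturated group. It reasoned that such a ring would lower the alkyne's empty orbital and improve the match with the azide's filled orbital. The forecaster expected that the oxazol-2-yl ring would pull hardest and give the lowest barrier of the five. The forecaster thought that the 3-fluorophenyl ring would come next, since it should withdraw inductively and keep its conjugation. The forecaster judged that the fluorine of the 2-fluorophenyl ring would sit close to C7 and, mistakenly, that it would twist the ring out of conjugation; in fact the ring stays conjugated with the linear alkyne however it is turned. On that premise, this member should lie above the 3-fluorophenyl member. The two saturated groups were thought to withdraw inductively and to offer no conjugation, which should leave their barriers above those of the three rings. The forecaster argued that the 1,3-dioxolan-2-yl group would stand less in the way of N2, being tied back in a small ring. The forecaster expected that the two freely rotating methoxy arms of the dimethoxymethyl group would get in the way of the approach and give the highest barrier.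

A claim of that kind needs a test, and the test needs a convention: the setting, unless another is named: electronic energy, ωB97M-V/def2-TZVP//B3LYP-D3(BJ)/def2-SVP, the gas phase, with a barrier measured from the complex of the two partners. The blind forecast that the barriers would rise in the order the oxazol-2-yl member, the 3-fluorophenyl member, the 2-fluorophenyl member, the 1,3-dioxolan-2-yl member and the dimethoxymethyl member does not hold: in rising order of the barrier in electronic energy above the complex of the two partners at ωB97M-V/def2-TZVP//B3LYP-D3(BJ)/def2-SVP in the gas phase: the dimethoxymethyl member, 21.9 kcal/mol, and the 1,3-dioxolan-2-yl member, 22.1 kcal/mol, and the oxazol-2-yl member, 22.4 kcal/mol, about the same; the 2-fluorophenyl member, 23.9 kcal/mol, and the 3-fluorophenyl member, 24.4 kcal/mol, about the same.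

How wide is the whole span, and does its width survive a change of setting? Across the series the calculation finds a range of 2.5 kcal/mol between the lowest and the highest value of the barrier in electronic energy above the complex of the two partners at ωB97M-V/def2-TZVP//B3LYP-D3(BJ)/def2-SVP in the gas phase in the series. A sceptic asks for a second setting on the same five members, and there the calculation brings a range of 3.5 kcal/mol between the lowest and the highest value of the barrier in electronic energy above the complex of the two partners at B3LYP-D3(BJ)/def2-SVP in the gas phase in the series.

A barrier is one number per member, and the saddle point itself has more to tell. How far have the two new bonds come there? By bond order is meant the Wiberg bond order in the IAO basis, at B3LYP-D3(BJ)/def2-SVP. The transition state is early in all five members. A statement like that wants figures behind it, and the mean of the two forming bonds is the figure to ask for. On average the two forming bonds stand at 22% of their change in bond order at the transition state of the dimethoxymethyl member, and on average the two forming bonds stand at 23% of their change in bond order at the transition state of the 2-fluorophenyl member.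

Can a mean hide a difference between two bonds? Each member has to be looked at on its own. Start with the dimethoxymethyl member: N5-C9 and N2-C7 are about equally far along at the transition state of the dimethoxymethyl member. The oxazol-2-yl member comes up in the calculation like this: N5-C9 and N2-C7 are about equally far along at the transition state of the oxazol-2-yl member. The 2-fluorophenyl member needs its own two figures. N5-C9 has covered 27% of the way to its product bond order at the transition state of the 2-fluorophenyl member, and N2-C7 has covered 19% of the way to its product bond order.

How evenly do the two bonds change, put into a single figure for each member? For the three members with an unsaturated ring on C7, the calculation assigns a synchronicity of 0.84 at the transition state of the 2-fluorophenyl member, a synchronicity of 0.89 at the transition state of the oxazol-2-yl member and a synchronicity of 0.92 at the transition state of the 3-fluorophenyl member. The two members with the saturated carbon on C7 come with a synchronicity of 0.97 at the transition state of the dimethoxymethyl member and a synchronicity of 0.98 at the transition state of the 1,3-dioxolan-2-yl member.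

One quantity is still open, and it belongs to the two ends of the path and to no point between them. Now the reaction energies. In rising order of the reaction energy in electronic energy between the minima at the two ends of the path at ωB97M-V/def2-TZVP//B3LYP-D3(BJ)/def2-SVP in the gas phase: the oxazol-2-yl member, -72.3 kcal/mol; the 1,3-dioxolan-2-yl member, -71.2 kcal/mol, and the 2-fluorophenyl member, -71.0 kcal/mol, about the same; the dimethoxymethyl member, -69.8 kcal/mol, and the 3-fluorophenyl member, -69.0 kcal/mol, about the same.

Does the reaction energy go along with the barrier here?

Among the five members, in three of the four pairs that differ in both, the lower barrier in electronic energy above the complex of the two partners at ωB97M-V/def2-TZVP//B3LYP-D3(BJ)/def2-SVP in the gas phase goes with the lower reaction energy between the minima at the two ends of the path, in the other one with the higher; in two further pairs the barrier differs though the reaction energy does not.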